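How do the bonds to the two moving hydrogens stand at the transition state of this step, and how high is its barrier?

The step as drawn is `c1(c(ccc(c1)-c1nnn(n1)C[C@@]([NH2+:5]CCC)(OCC(F)(F)F)[O-:2])O)O.c1[nH:8][c:1](ccc1)=[O:9]>>n1c(-c2cc(O)c(cc2)O)nnn1C[C@@]([NH:5]CCC)(OCC(F)(F)F)[OH:2].[OH:9][c:1]1cccc[n:8]1`. The change drawn is a proton relay by way of 2-pyridone that turns a zwitterionic tetrahedral adduct into the neutral form.

The substrate has one tetrahedral carbon with four groups on it. N5 carries a propyl group, a positive formal charge and H5. O2 carries a negative formal charge. The remaining two are a trifluoroethoxy group and a methylene group linked to a tetrazole ring, which in turn bears a dihydroxyphenyl group. In the pyridone, H8 sits on N8, and the neighbouring ring atom C1 is doubly bonded to O9.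

Reading across the arrow, two bonds form, O2-H8 and H5-O9, and two break, N5-H5 and N8-H8. O9-C1 becomes single. The right side holds the neutral adduct, with a hydroxyl group at O2 and an uncharged N5, beside a hydroxypyridine with the former H5 on O9 and a bare ring nitrogen N8. So H5 passes from N5 to O9, and H8 passes from N8 to O2: each molecule gives up one hydrogen and takes up one.

What are the lengths and the bond orders of these four bonds at the saddle point? And what bond order does the carbon-oxygen bond of the pyridone have there? Throughout, Wiberg bond orders were taken from GFN2-xTB.

The two bonds that break have equal lengths in the reactants, with an N5-H5 separation of 1.05 Å at the start of the path and an N8-H8 distance of 1.05 Å at the path's start. Around H5 the computed saddle point has an N5-H5 distance of 1.15 Å in the transition state and an H5-O9 distance of 1.38 Å in the transition structure. The same structure has a bond order of 0.61 for N5-H5 and a bond order of 0.27 for H5-O9. Around H8 the calculation yields N8-H8 of length 1.36 Å in the transition state and an O2-H8 distance of 1.15 Å at the saddle. The matching computed values are a bond order of 0.36 for N8-H8 and a bond order of 0.51 for O2-H8. The exocyclic bond drawn double on the left and single on the right comes out with a bond order of 1.35 for O9-C1.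

How high does this structure lie, and where does the step finish? The scale is gas-phase electronic energy, from the starting minimum, unless noted; at the start of the path the molecules form one complex. The source of both geometries and energies is OrbMol v2, a neural network potential. In the calculation this step has a 5.4 kcal/mol barrier. For the products the computed value is a reaction energy of -2.7 kcal/mol, between the minima at either end, with the products still together as one complex. A single starting conformer underlies the barrier. The potential stands in for ωB97M-V/def2-TZVPD. The energy of the saddle point was lowered by three tenths of a kcal/mol, to match DFT on steps of this kind.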